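The question is which bonds change in the step `COC(OC)[CH2:1][CH2:9][S@+:3](C)[CH2-:5]>>C[S:3][CH3:5].COC(OC)[CH:1]=[CH2:9]`, and what the calculation gives for it. The reactant `COC(OC)[CH2:1][CH2:9][S@+:3](C)[CH2-:5]` has a chain of two methylene carbons, C1 and C9, between a dimethoxymethyl group and a sulfur atom: C1 bears that group and H1, and C9 bears S3. S3 carries the formal positive charge and is bonded to three carbons: C9, C5 and a methyl group. C5 is a methylene carbon with the formal negative charge. As drawn, from left to right, this step is an alpha',beta elimination of a free sulfonium ylide over five centres, the ylide carbon taking the beta hydrogen, giving an alkene and a sulfide. The product side holds two neutral molecules, the sulfide `C[S:3][CH3:5]` and the alkene `COC(OC)[CH:1]=[CH2:9]`. H1 passes from C1 to C5: the H1-C5 bond forms and the H1-C1 bond breaks. C5 is now a methyl carbon with the former H1 as its third hydrogen, and S3 has two methyl groups as its partners. The C9-S3 bond breaks, and C1-C9 rises to a double bond. In the alkene, C9 is the methylene end of that double bond, and C1 carries one hydrogen and the dimethoxymethyl group. Both levels are run on one set of geometries, from B3LYP-D3(BJ)/def2-SVP; a reaction energy is the difference between the separate, relaxed molecules of the two sides; all energies are electronic energies in the gas phase. The reaction energy of this step is -34.1 kcal/mol at B3LYP/def2-SVP, -27.3 kcal/mol at B3LYP-D3(BJ)/def2-SVP, a shift of +6.8 kcal/mol. Among the 50 steps counted for this class, the same change of level shifts the reaction energy by +7.3 kcal/mol in the median, by +5.0 kcal/mol to +9.6 kcal/mol in eight of ten; among those counted, this step lies inside that span. For a further step in this class, the estimate of the reaction energy at B3LYP-D3(BJ)/def2-SVP is the value at B3LYP/def2-SVP plus 7.3 kcal/mol, allowing 2.3 kcal/mol, as far as that span reaches from the median; such a margin covers the move from one level to the other and says nothing of the error left at the second. For this step the rule yields -34.1 kcal/mol plus 7.3 kcal/mol, that is -26.8 kcal/mol, against -27.3 kcal/mol at B3LYP-D3(BJ)/def2-SVP, a gap of 0.5 kcal/mol, inside the margin.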